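`CCC(=O)[C:1]1=[C:8](c2ccccc2)[O:2][C:6](=[O:5])[C:3]1=[O:4]`

O2-C6 and C6-C3 are the bonds to ask about in `CCC(=O)[C:1]1=[C:8](c2ccccc2)[O:2][C:6](=[O:5])[C:3]1=[O:4]>>CCC(=O)[C:1]([C:8](c1ccccc1)=[O:2])=[C:3]=[O:4].[C-:6]#[O+:5]`.

The step drawn here, read from left to right, is a loss of carbon monoxide from a furan-2,3-dione to an alpha-oxoketene.

What is the reactant? It is a five-membered ring of C1, C8, O2, C6 and C3, with O2 as its one ring oxygen. C1 and C8 are joined by the ring's carbon-carbon double bond. C6 stands between O2 and C3 and carries the carbonyl oxygen O5. C3 stands between C6 and C1 and carries the carbonyl oxygen O4.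

What sits on the reacting atoms beyond the ring? C1 carries a propanoyl group and C8 a phenyl group. C3 and C6 carry nothing but their carbonyl oxygens.

Which bonds have to break? O2-C6 breaks and C6-C3 breaks, and both of them belong to C6. With these two bonds gone, the ring is open and C6 departs with O5. No bond forms between atoms that were apart in the reactant, and each remaining change is a change of order.

What is new in the products? O2-C8 rises to a double bond, which gives a benzoyl group with C8 as its carbonyl carbon. C1-C8 drops to a single bond. C3-C1 rises to a double bond, and C3-O4, drawn double on both sides, completes the ketene unit on C1, which also keeps its propanoyl group. C6-O5 rises to a triple bond, with a formal negative charge on C6 and a formal positive charge on O5.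

Barriers from the reactant at its lowest located minimum, in electronic energy, in the gas phase, on geometries optimised at B3LYP-D3(BJ)/def2-SVP. This step's barrier is 33.6 kcal/mol at B3LYP-D3(BJ)/def2-SVP and 29.6 kcal/mol at ωB97M-V/def2-TZVP: it moves by -4.0 kcal/mol. Eight of ten of the 219 steps of its class computed alike show a move between -2.4 kcal/mol and +0.3 kcal/mol, with a median of -0.5 kcal/mol: this step lies under the lower end of that span. Between B3LYP-D3(BJ)/def2-SVP and ωB97M-V/def2-TZVP the class's median move is small, -0.5 kcal/mol: on a next step of this class computed alike it is the allowance that counts: 1.9 kcal/mol around the barrier at B3LYP-D3(BJ)/def2-SVP with the median added, as in eight of ten or more of these steps. For this step the sum did not come within the allowance: 33.1 kcal/mol, 3.5 kcal/mol from its barrier at ωB97M-V/def2-TZVP.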